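Given `[C-:4]#[O+:3].C[NH:9][C:8]#N>>C[NH:9][C:4](=[O:3])[C:8]#N`, with C4-C8 and N9-C4 to be made and N9-C8 to be broken, what is the barrier of this step in two kinds of calculation, and what should I allow for on a next step of its kind?

A class here gathers steps in which the same bonds change; in this step a carbon-carbon bond forms, a carbon-nitrogen bond forms, a carbon-nitrogen bond breaks and a carbon-oxygen triple bond becomes a double bond; its fellow members are steps that start from two molecules, from a public data set, recomputed here. Of a structure only the changing bonds, and which of them have an atom in common, decide on membership; 10 non-hydrogen atoms is the largest member's size.

Let us go through the step from the drawing. One molecule is carbon monoxide, where a triple bond joins C4 to O3, with a formal negative charge on C4 and a formal positive charge on O3. The other is methylcyanamide. Its N9 bears a methyl group and one hydrogen, and its C8 is the carbon of a cyano group, bonded to N9 on one side and by a triple bond to the unlabelled nitrile nitrogen on the other. C4 is the atom that receives both new bonds: C4-C8 forms and N9-C4 forms, while N9-C8 breaks. C4-O3 drops to a double bond. At the saddle point, three of the four labelled atoms form a ring and the remaining labelled atom lies outside it. The product is an amide in which the carbonyl carbon C4 bears O3, the methylamino nitrogen N9 and the cyano group through C8.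

Geometries from B3LYP-D3(BJ)/def2-SVP; on them electronic energies in the gas phase, barriers from the separated molecules. -2.7 kcal/mol: by so much this step's barrier moves from B3LYP/def2-SVP, 60.9 kcal/mol, to B3LYP-D3(BJ)/def2-SVP, 58.2 kcal/mol. In its class, 68 steps computed alike, the same change comes to -3.4 kcal/mol in the median and to between -4.0 kcal/mol and -2.9 kcal/mol in eight of ten: this step lies over the upper end of that span. In eight of ten or more of these steps the class's median, added to the barrier at B3LYP/def2-SVP, gave the barrier at B3LYP-D3(BJ)/def2-SVP to within 0.6 kcal/mol: on a next step of the class computed alike allow for that much. 2.7 kcal/mol is this step's miss with nothing added, 0.7 kcal/mol its miss with the median added (60.9 kcal/mol gives 57.5 kcal/mol, against 58.2 kcal/mol at B3LYP-D3(BJ)/def2-SVP); the second is outside the allowance. The 68 steps counted include this step.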